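I start with the drawn structures. The reactant `CC1N[C:8](C)(C)[C:2]1=O` is a ring of four atoms as drawn: a carbon with one methyl group, a nitrogen, C8 and C2. C8 carries two methyl groups and is bonded to the ring nitrogen. C2 is the carbonyl carbon, joined to C8 and to the methyl-bearing carbon. The partner is water, `[OH2:4]`, with O4 holding H4.

Now the product, `CC(N[CH:8](C)C)[C:2](=O)[OH:4]`. C2 is the carbon of a carboxylic acid group. C8 is the middle carbon of an isopropyl group on nitrogen. I read off the changes. C8-C2 breaks, and the drawn ring opens. O4-H4 breaks. C2-O4 forms. C8-H4 forms. Two bonds break and two form, all in the same step. At the saddle point the reacting atoms C8, C2, O4 and H4 make a ring of four atoms.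

I fix the convention and commit to it: energies are given in electronic energy at B3LYP-D3(BJ)/def2-SVP in the gas phase, unless something else is named, and a barrier is counted from the separated molecules. The saddle point and the minima beside it were optimised at B3LYP-D3(BJ)/def2-SVP; every other level is a single point on those structures.

What does each of the other levels do to the barrier of this step? And how high is it at each?

I take the shifts one by one. I begin with the level nearest in name: set against B3LYP-D3(BJ)/def2-SVP, B3LYP/def2-SVP//B3LYP-D3(BJ)/def2-SVP raises the barrier, counted from the separated molecules, by 3.8 kcal/mol, both in electronic energy in the gas phase. Next level: set against B3LYP-D3(BJ)/def2-SVP, M06-2X/def2-TZVP//B3LYP-D3(BJ)/def2-SVP raises the barrier, counted from the separated molecules, by 9.3 kcal/mol, both in electronic energy in the gas phase. Then the third: set against B3LYP-D3(BJ)/def2-SVP, ωB97M-V/def2-TZVP//B3LYP-D3(BJ)/def2-SVP raises the barrier, counted from the separated molecules, by 9.6 kcal/mol, both in electronic energy in the gas phase.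

Now the barriers themselves, in the same order. At the geometry's own level, water adding across the ring bond meets a 46.9 kcal/mol barrier in electronic energy above the separated molecules at B3LYP-D3(BJ)/def2-SVP in the gas phase. The next single point comes out as a 50.6 kcal/mol barrier in electronic energy above the separated molecules at B3LYP/def2-SVP//B3LYP-D3(BJ)/def2-SVP in the gas phase. After that I have a 56.2 kcal/mol barrier in electronic energy above the separated molecules at M06-2X/def2-TZVP//B3LYP-D3(BJ)/def2-SVP in the gas phase. The remaining entry for this saddle point is a 56.5 kcal/mol barrier in electronic energy above the separated molecules at ωB97M-V/def2-TZVP//B3LYP-D3(BJ)/def2-SVP in the gas phase.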